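Question: for the ring closure `COC(=O)C[N+:8](=[CH2:5])[O-:9].N#C[C:2](C#N)=[CH2:4]>>COC(=O)C[N:8]1[CH2:5][C:2](C#N)(C#N)[CH2:4][O:9]1`, what do the structures alone lead one to foresee for the barrier, the lengths of the new bonds and the position of the transition state, and what does the calculation give?

The forecaster thought at once of a nitrone adding across an alkene to close a five-membered isoxazolidine ring. The forecaster reasoned that the two cyano groups on C2 make the alkene very poor in electrons, so that the filled orbital of the nitrone and the empty orbital of the alkene should carry the interaction. It reasoned that the largest lobe of that empty orbital should lie on the unsubstituted carbon C4. To the forecaster O9 was the most nucleophilic end of the nitrone, so the O9-C4 bond was expected to run ahead. Attack at C4 should push electron density onto C2, where the cyano groups could spread it. The forecaster concluded that C5-C2 would close later and should be much the longer of the two contacts at the saddle point. The ester-bearing substituent on N8 was thought to be remote and to change the outcome only slightly. The forecaster argued that an alkene activated in this way should give a low barrier for a cycloaddition of this type, though still a positive one. With both new bonds expected to be long and both molecules expected to be only slightly deformed, the forecaster judged that the transition state would lie early.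

Now the structures as drawn, and then the computed results. To fix the names, partner A is `[CH2:5]=[N+:8]([O-:9])CC(=O)OC`, which bears C5, N8 and O9, and partner B is `[CH2:4]=[C:2](C#N)C#N`, which bears C2 and C4. Two bonds form, C5-C2 and O9-C4, and the product is `COC(=O)C[N:8]1[CH2:5][C:2](C#N)(C#N)[CH2:4][O:9]1`. The geometry of the saddle point comes before any energy. The optimised structure has C5-C2 at 2.47 Å at the transition state. The forecast of 2.50 Å for C5-C2 came out 0.03 Å too long, which counts as a hit. The other new contact appears in the same structure as O9-C4 at 1.75 Å. For the oxygen end, the forecast of 2.00 Å for O9-C4 came out 0.25 Å too long.

How far have the bonds come at that point? A word on the measures: the bond orders are of Wiberg's kind, in the IAO basis and the charges are IAO charges, at B3LYP-D3(BJ)/def2-SVP. By these measures C5-C2 stands at 22% of its change in bond order at the transition state, and O9-C4 stands at 55% of its change in bond order. Over both, on average the two forming bonds stand at 39% of their change in bond order. On the position along the path, the blind forecast that the transition state would be early holds: this is an early transition state.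

The height of the saddle point remains. The convention for the energies is this: the level is ωB97M-V/def2-TZVP//B3LYP-D3(BJ)/def2-SVP in the gas phase and the energies are given in electronic energy, unless something else is named; a barrier is counted from the separated molecules. With the geometry level itself the calculation gives a -5.4 kcal/mol barrier in electronic energy above the separated molecules at B3LYP-D3(BJ)/def2-SVP in the gas phase. The single-point refinement yields a -2.1 kcal/mol barrier in electronic energy above the separated molecules at ωB97M-V/def2-TZVP//B3LYP-D3(BJ)/def2-SVP in the gas phase. The blind forecast of 9.0 kcal/mol for the barrier in electronic energy above the separated molecules at ωB97M-V/def2-TZVP//B3LYP-D3(BJ)/def2-SVP in the gas phase came out 11.1 kcal/mol too high.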